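Let us put the two structures side by side on the board, `CC[CH2:9][NH:2][CH:1]=[O:8]` on the left and `[H]/[N:2]=[CH:1]/[O:8][CH2:9]CC` on the right. On the left N2 carries three things: one hydrogen, the formyl carbon C1, and C9, the methylene end of a propyl chain. C1 bears its own hydrogen and is drawn with a double bond to O8. On the right the propyl chain is attached through C9 to O8, N2 keeps its hydrogen, and the double bond is drawn between N2 and C1.

So the bookkeeping is short. C9-N2 breaks. C9-O8 forms. N2-C1 rises to a double bond, and C1-O8 drops to a single bond. The alkyl carbon moves from one end of the three-atom unit N2, C1, O8 to the other end, and the reacting atoms form a ring of four atoms at the transition state: C9, N2, C1 and O8.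

What do we want to learn from the path? How high is the climb for such a shift? Where on the path does the transition state lie? Which of the two bonds to C9 has come further there? And is there any resting place on the way?

Two conventions go in the corner of the board. For the bonds, charges are IAO charges and bond orders are Wiberg bond orders in the IAO basis. For the heights, energies are given in electronic energy at B3LYP-D3(BJ)/def2-SVP in the gas phase, unless something else is named, and a barrier is counted from the minimum at the reactant end of the path.

We start at the reactant end and look at C9 and its two partners. 2% into the stretch of the path in which the bonds change, the electronic energy at B3LYP-D3(BJ)/def2-SVP in the gas phase stands at 23.3 kcal/mol above the minimum at the reactant end of the path; C9-O8 is 2.45 Å long (bond order 0.02), C9-N2 is 1.70 Å long (0.89).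

Next we look for the top of the path. In the calculation the transition state comes at 51% of the stretch of the path in which the bonds change. Here C9 sits between N2 and O8, and we ask what it still holds of each: 51% into the stretch of the path in which the bonds change, the electronic energy at B3LYP-D3(BJ)/def2-SVP in the gas phase stands at 70.8 kcal/mol above the minimum at the reactant end of the path; C9-O8 is 2.17 Å long (bond order 0.35), C9-N2 is 2.25 Å long (0.37). On the question of which bond has come further, C9-N2 is further along than C9-O8 at the transition state. The midpoints of the two changes can be placed as well: C9-N2 is half changed at 43% of the stretch of the path in which the bonds change, and C9-O8 is half changed at 58% of that stretch. As for the character of the saddle point, judged by how far the bond changes have come, the transition state is central. On the matter of a resting place, the path runs in one stage.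

Now the height itself. The path has a barrier of 70.8 kcal/mol in electronic energy above the minimum at the reactant end of the path at B3LYP-D3(BJ)/def2-SVP in the gas phase. On the same geometries the second method yields a barrier of 72.2 kcal/mol in electronic energy above the minimum at the reactant end of the path at ωB97M-V/def2-TZVP//B3LYP-D3(BJ)/def2-SVP in the gas phase.

What remains is the product side, where we watch the contact of C9 with O8 and what is left between C9 and N2. 96% into the stretch of the path in which the bonds change, the electronic energy at B3LYP-D3(BJ)/def2-SVP in the gas phase stands at 35.7 kcal/mol above the minimum at the reactant end of the path; C9-O8 is 1.67 Å long (bond order 0.81), C9-N2 is 2.49 Å long (0.04).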